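`Cl[C:2](=[CH2:8])[CH2:9][N:3]=[N+:6]=[N-:5]`

A chlorine atom sits on C2, the carbon that holds the methylene end C8 by a double bond and the methylene group C9 by a single bond, and C9 carries the azide group through N3, whose chain runs on through N6 to N5. The step is drawn as `Cl[C:2](=[CH2:8])[CH2:9][N:3]=[N+:6]=[N-:5]>>Cl[C:2]([CH2:8][N:5]=[N+:6]=[N-:3])=[CH2:9]`. Across this drawing, N5-C8 forms and N3-C9 breaks, while C9-C2 rises to a double bond and C2-C8 drops to a single bond. The chlorine atom stays on C2. N3-N6 and N6-N5 are drawn double on both sides. The step drawn here, read from left to right, is a [3,3]-sigmatropic shift of an allylic azide (Winstein rearrangement). The molecules on the two sides of this step are the same, though atoms have changed places: the step is degenerate.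

What does the geometry look like between the two ends? How long are the forming and the breaking bond at the transition state? The optimised structure has N5-C8 at 2.04 Å and N3-C9 at 2.04 Å at the transition state. The two ends of the path carry an N3-C9 distance of 1.47 Å at the reactant end of the path and an N5-C8 distance of 1.47 Å at the product end of the path.

In what follows, the charges are IAO charges and the bond orders are of Wiberg's kind, in the IAO basis, at B3LYP-D3(BJ)/def2-SVP. How far has each reacting bond come? N5-C8 stands at 42% of its change in bond order at the transition state, and N3-C9 stands at 58% of its change in bond order. The transition state has an N5-C8 bond order of 0.40 and an N3-C9 bond order of 0.41. What of the carbon chain, drawn with its double bond on opposite sides of C2 in the two structures? There the same structure has a C9-C2 bond order of 1.43 and a C2-C8 bond order of 1.43. The azide chain, drawn double throughout, has an N6-N5 bond order of 1.89 and an N3-N6 bond order of 1.89. Where between the two ends does this point lie? On average the two forming and breaking bonds stand at 50% of their change in bond order, and the saddle point is central. The path runs in one stage.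

What happens to the charge on the nitrogen that arrives at carbon? N5 starts with a charge of -0.18 e on N5 at the reactant end of the path and carries a charge of -0.27 e on N5 at the transition state.

How high is the climb, and where does the step end? For the energies, unless the sentence names something else, read every energy as electronic energy at B3LYP-D3(BJ)/def2-TZVP on geometries from B3LYP-D3(BJ)/def2-SVP in the gas phase and every barrier as measured from the minimum at the reactant end of the path. The calculation gives a barrier of 24.7 kcal/mol above the minimum at the reactant end of the path, in electronic energy at B3LYP-D3(BJ)/def2-TZVP//B3LYP-D3(BJ)/def2-SVP in the gas phase. In the same calculation the step closes with a reaction energy that comes to 0.0 kcal/mol between the minima at the two ends of the path, in electronic energy at B3LYP-D3(BJ)/def2-TZVP//B3LYP-D3(BJ)/def2-SVP in the gas phase.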